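`Clc1ccc([N:9]=[N+:2]=[N-:4])cc1.C[CH:1]=[CH2:5]>>C[C@@H:1]1[N:4]=[N:2][N:9](c2ccc(Cl)cc2)[CH2:5]1`

`Clc1ccc([N:9]=[N+:2]=[N-:4])cc1.O=C[CH:1]=[CH2:5]>>O=C[C@H:1]1[N:4]=[N:2][N:9](c2ccc(Cl)cc2)[CH2:5]1`

One class holds both reactions shown: taken from left to right as drawn, either one is a 1,3-dipolar cycloaddition of an azide to an alkene.

The single change between the two structures is the group on C1 of the alkene: a methyl group in the methyl member, a formyl group in the formyl member. On the left of the methyl member stand para-chlorophenyl azide and propene; on the left of the formyl member stand the same azide and propenal. The right-hand side of each is one molecule, a five-membered ring of N9, N2, N4, C1 and C5. For both members the right-hand side has two bonds that the left-hand side lacks: N9-C5, from the nitrogen bearing the aryl ring to the methylene end of the alkene, and N4-C1, from the terminal nitrogen of the azide to the carbon that carries the group. No bond is gone outright. C5-C1 drops to a single bond, N9-N2 drops to a single bond, and the plus charge on N2 and the minus charge on N4 of the drawn azide are gone. The changed group sits directly on C1, one of the atoms whose bonds change, on both sides: on the alkene carbon at the left, on the ring carbon bonded to N4 at the right.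

The level B3LYP-D3(BJ)/def2-SVP and electronic energy are common to the four reaction energies; for both members the reaction energy is taken between the separate, relaxed molecules of the two sides, right-hand side less left-hand side; reactants and products keep their gas-phase structures, and the solvent model is applied to these in a single-point calculation; two reaction energies within 1.0 kcal/mol of each other are too close to call; otherwise the more negative one is named as the lower.

The methyl member has a reaction energy of -29.3 kcal/mol in the gas phase, the formyl member one of -25.5 kcal/mol: the methyl member is lower in reaction energy by 3.8 kcal/mol.

The reaction energies in a conductor-like polarizable continuum model of acetonitrile are -31.6 kcal/mol (the methyl member) and -26.2 kcal/mol (the formyl member): the methyl member is lower in reaction energy by 5.4 kcal/mol.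

The formyl member's reaction energy less the methyl member's equals the energy of an exchange on paper, in which the formyl member's reaction runs forwards and the methyl member's backwards.

The shifts from the gas phase to the conductor-like model of acetonitrile are -2.3 kcal/mol (the methyl member) and -0.7 kcal/mol (the formyl member); the difference between the two changes by 1.6 kcal/mol, from +3.8 kcal/mol to +5.4 kcal/mol.

The count for this class covers 837 pairs built from 758 reactions: this change of medium shifts a reaction energy by 1.0 kcal/mol and the difference within a pair by 0.5 kcal/mol, median sizes; in eight pairs out of ten the difference changes by at most 1.3 kcal/mol; for the 574 pairs that can be ranked in the gas phase, the ranking in the conductor-like model of acetonitrile is the same in 505, reversed in 8 and too close to call in 61; this pair was itself counted for the class.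

Given a further pair from this class, the difference in the gas phase is kept as the estimate in the conductor-like model of acetonitrile, with 1.3 kcal/mol either way covering eight cases out of ten; the lower member stays the lower in 505 of 574 pairs that can be ranked; single reaction energies are shifted at least twice as much, 1.0 kcal/mol against 0.5 kcal/mol in the median; the accuracy of the continuum model is not what these counts test.

The rule, applied to this pair, misses by 1.6 kcal/mol, outside the 1.3 kcal/mol allowed; the ranking is the same both times: the methyl member lies lower in the gas phase and in the conductor-like model of acetonitrile.

How often such an estimate holds was counted on some computed cases of the class; for further cases it may hold less often.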